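In `COC(=O)C[C:5]#[N+:6][S-:9]`, C5 carries a methylene group, and that methylene group carries the methyl ester group. C5 is joined by a triple bond to N6, which bears a formal positive charge. N6 is joined to S9, which bears a formal negative charge and has no other neighbour. In `N#CC[CH:1]=[CH2:2]`, the double bond is terminal: C2 is a methylene end with two hydrogens, and C1 carries one hydrogen and a methylene group that leads to the cyano group. The ester group and the cyano group each stand one methylene group away from a reacting atom.

Written out, the step is `COC(=O)C[C:5]#[N+:6][S-:9].N#CC[CH:1]=[CH2:2]>>COC(=O)C[C:5]1=[N:6][S:9][CH2:2][C@@H:1]1CC#N`. Reading across, two bonds form: C5-C1 and S9-C2. C5-N6 drops to a double bond, and C1-C2 drops to a single bond. The product `COC(=O)C[C:5]1=[N:6][S:9][CH2:2][C@@H:1]1CC#N` holds a five-membered ring. Going round that ring, the atoms are C5, N6, S9, C2 and C1, with the ester side chain on C5 and the cyano side chain on C1. As drawn, from left to right, this step is a 1,3-dipolar cycloaddition of a nitrile sulfide to an alkene.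

Unless something else is named, an energy here is an electronic energy at B3LYP-D3(BJ)/def2-SVP in the gas phase, and a barrier is counted from the complex of the two partners. In what comes next, bond orders are Wiberg bond orders in the IAO basis and charges are IAO charges. How far apart do C5 and C1 stand near the start of the stretch in which the bonds change, and S9 and C2? 3% into the stretch of the path in which the bonds change, the electronic energy at B3LYP-D3(BJ)/def2-SVP in the gas phase stands at 6.4 kcal/mol above the complex of the two partners; C5-C1 is 2.77 Å long (bond order 0.04), S9-C2 is 2.96 Å long (0.07).

Where does the transition state lie? The transition state lies at 38% of the stretch of the path in which the bonds change.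

How high does it stand? The calculation gives a barrier in electronic energy above the complex of the two partners at B3LYP-D3(BJ)/def2-SVP in the gas phase that comes to 12.0 kcal/mol. Beside it stands a barrier in electronic energy above the complex of the two partners at ωB97M-V/def2-TZVP//B3LYP-D3(BJ)/def2-SVP in the gas phase that comes to 15.3 kcal/mol.

How far have the two forming bonds come at that saddle point, measured by bond order? The two forming bonds have made 28% of their change in bond order at the transition state, on average: by that measure (under 40% early, over 60% late) it is early; where it lies on the way, in per cent of the stretch, is another measure.

The path has a single stage. What do C5-C1 and S9-C2 measure at a point beyond the transition state? 77% into the stretch of the path in which the bonds change, the electronic energy at B3LYP-D3(BJ)/def2-SVP in the gas phase stands at 9.1 kcal/mol below the complex of the two partners; C5-C1 is 1.75 Å long (bond order 0.83), S9-C2 is 2.37 Å long (0.76). The point at 77% of that stretch is not the path's end: its energy stands 28.4 kcal/mol above the minimum at the product end of the path. For the whole step the calculation finds a reaction energy in electronic energy between the minima at the two ends of the path at B3LYP-D3(BJ)/def2-SVP in the gas phase that comes to -37.5 kcal/mol. B3LYP-D3(BJ)/def2-SVP puts this step's reaction energy too high: on the same geometries ωB97M-V/def2-TZVP gives -46.3 kcal/mol.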